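`F/[CH:3]=[CH:8]/[CH:4]=[CH2:2].O=C1C=C(Br)C(=O)[CH:5]=[CH:9]1`

Question: what does replacing the fluoro group on C3 of the diene by a trifluoromethyl group do to the cycloaddition with `O=C1C=CC(=O)C(Br)=C1`?

The single change is the group on C3: `C=C/C=C/F` carries fluorine there, and `C=C/C=C/C(F)(F)F` carries the trifluoromethyl group. The rest of both reactions is identical, as the trifluoromethyl case shows: `FC(F)(F)/[CH:3]=[CH:8]/[CH:4]=[CH2:2].O=C1C=C(Br)C(=O)[CH:5]=[CH:9]1>>O=C1C=C(Br)C(=O)[C@@H:5]2[CH2:2][CH:4]=[CH:8][C@@H:3](C(F)(F)F)[C@H:9]12`. C3 is itself a reacting atom. It gains a bond, C3-C9, and the other diene end gains a bond too, C2-C5. C5-C9 drops to a single bond, C2-C4 drops to a single bond, C8-C3 drops to a single bond, and C4-C8 rises to a double bond. The bromine sits on a ring carbon outside the reacting atoms. At the transition state the reacting atoms form a ring of six atoms, and that transition state is exo in both members.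

Four things are open. How high is the barrier in each member? Which of the two new bonds has come further at each transition state? What charge sits on the atom carrying the group, and on the atom it bonds to? Where does each reaction end?

The barrier comes first. Barriers are counted from the separated molecules; unless something else is named they are given in electronic energy, in the gas phase, at ωB97M-V/def2-TZVP//B3LYP-D3(BJ)/def2-SVP. In the calculation, from the fluoro member to the trifluoromethyl member the barrier in electronic energy above the separated molecules at ωB97M-V/def2-TZVP//B3LYP-D3(BJ)/def2-SVP in the gas phase goes up by 2.9 kcal/mol, from 16.6 kcal/mol to 19.5 kcal/mol.

Now the two transition states. The charges are IAO charges and the bond orders are of Wiberg's kind, in the IAO basis, at B3LYP-D3(BJ)/def2-SVP. The changed group sits on C3, and the bond to ask about is C3-C9, then C2-C5. At the transition state of the fluoro member, C2-C5 and C3-C9 are about equally far along, and at the transition state of the trifluoromethyl member, C2-C5 and C3-C9 are about equally far along. As for the position along the path, the transition state is early in both members. Across the pair, the two members are about the same in the mean share of their change in bond order that the two forming bonds have made, the charge on C5 and the synchronicity, all at the transition state.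

The charges come next, beginning with the substituted carbon: the charge on C3 at the transition state of the fluoro member, 0.20 e, is more positive than that at the transition state of the trifluoromethyl member, -0.17 e. At the other end of that new bond, the charge on C9 at the transition state of the fluoro member, -0.20 e, is more negative than that at the transition state of the trifluoromethyl member, -0.17 e. On C2, the unsubstituted diene end, the fluoro member carries a charge of -0.24 e on C2 at the transition state of the fluoro member, and the trifluoromethyl member carries a charge of -0.22 e on C2 at the transition state of the trifluoromethyl member.

Both reactions end in a new six-membered carbon ring fused to the ring of the quinone partner. For the end of the step, the reaction energy in electronic energy between the separate, relaxed molecules of the two sides at ωB97M-V/def2-TZVP//B3LYP-D3(BJ)/def2-SVP in the gas phase for the fluoro member, -45.6 kcal/mol, and that for the trifluoromethyl member, -46.2 kcal/mol, are about the same.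

The final comparison returns to the barrier: the barrier in electronic energy above the separated molecules at B3LYP-D3(BJ)/def2-SVP in the gas phase for the fluoro member, 9.9 kcal/mol, is lower than that for the trifluoromethyl member, 12.0 kcal/mol.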